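`O=[CH:8][C:6](O)(O)[CH:5]=[O:2]`

C8-O2 has to be made and C6-C8 has to be broken in `O=[CH:8][C:6](O)(O)[CH:5]=[O:2]>>O=[CH:8][O:2][CH:5]=[C:6](O)O`. Steps of two public data sets, computed anew, with the same pattern of forming, breaking and order-changing bonds between the same elements make up its class. Start with the reactant, a three-carbon dialdehyde. C5 and C8 are the two aldehyde carbons, and C6 is the carbon between them. Each aldehyde carbon carries one hydrogen and a doubly bonded oxygen. On C5 that oxygen is O2, the one labelled oxygen in the step. The oxygen on C8 has no label, and it stays doubly bonded to C8 on both sides of the arrow. C6 has no hydrogen: its four bonds go to C5, C8 and two hydroxyl groups. Note to self: those two hydroxyl groups are spectators as drawn, and no hydrogen changes atom anywhere in the step. Reactant and product are isomers, with no atom coming in or going out, and both are open chains as drawn. The unit that changes partner is the formyl group, meaning C8 with its hydrogen and its oxygen. It leaves C6 and ends up on O2: C6-C8 breaks and C8-O2 forms in the same step. C5-O2 drops to a single bond, and C6-C5 rises to a double bond. At the saddle point, C8, C6, C5 and O2 form a ring of four atoms. The product is a formate ester: O2 now bridges C8 and C5, C5 keeps its hydrogen, and C6 bears its two hydroxyl groups on the new carbon-carbon double bond. Counted from the minimum at the reactant end of the path: electronic energies, gas phase, geometries from B3LYP-D3(BJ)/def2-SVP throughout. The barrier of this step: 49.3 kcal/mol at M06-2X/def2-TZVP; 50.0 kcal/mol at ωB97M-V/def2-TZVP; the move, +0.7 kcal/mol. That move has a median of -0.4 kcal/mol in its class (241 steps computed alike) and runs from -1.3 kcal/mol to +0.7 kcal/mol in eight of ten: this step lies at the upper edge of that span. Between M06-2X/def2-TZVP and ωB97M-V/def2-TZVP the class's median move is small, -0.4 kcal/mol: on a next step of this class computed alike it is the allowance that counts: 1.1 kcal/mol around the barrier at M06-2X/def2-TZVP with the median added, as in eight of ten or more of these steps. On this step itself 49.3 kcal/mol with the median added gives 48.9 kcal/mol, 1.1 kcal/mol from the 50.0 kcal/mol at ωB97M-V/def2-TZVP: within that allowance; without the median added the miss is 0.7 kcal/mol; this step is itself among the 241 steps counted.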